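As drawn, the reactant `Fc1cccc([C@H:9]([CH:8]=[CH2:7])[O:1][C:2]#[N:4])c1` has one carbon, C9, that bears three groups at once: the fluorophenyl ring, the vinyl group C8-C7, and the oxygen O1 of a cyanate group. O1 is joined to C2, and C2 carries the terminal nitrogen N4 by a triple bond. The fluorine sits on the ring, away from the reacting atoms.

Which bonds must change to reach `Fc1cccc(/[CH:9]=[CH:8]\[CH2:7][N:4]=[C:2]=[O:1])c1`? N4-C7 forms and O1-C9 breaks. Inside the chain, C9-C8 rises to a double bond and C8-C7 drops to a single bond. In the cyanate group, C2-O1 rises to a double bond and N4-C2 drops to a double bond, which leaves an isocyanate group on the methylene end C7. The alkene now stands next to the fluorophenyl ring.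

What shape does the saddle point take? O1, C2, N4, C7, C8 and C9 are all the reacting atoms, and at the transition state they form a ring of six atoms. The saddle point and the minima on both sides were optimised at B3LYP-D3(BJ)/def2-SVP in the gas phase; each further level is a single point on those structures.

How high is the barrier, and how does the number differ from one level to another? A convention comes before any energy: what follows is electronic energy at B3LYP-D3(BJ)/def2-SVP in the gas phase wherever nothing else is named, with each barrier counted from the reactant at its lowest located minimum.

What does the change to PBE0-D3(BJ)/def2-TZVP do? In the calculation, in electronic energy in the gas phase, the change from B3LYP-D3(BJ)/def2-SVP to PBE0-D3(BJ)/def2-TZVP//B3LYP-D3(BJ)/def2-SVP raises the barrier, counted from the reactant at its lowest located minimum, by 2.0 kcal/mol.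

And the change to ωB97M-V/def2-TZVP? Here, in electronic energy in the gas phase, the change from B3LYP-D3(BJ)/def2-SVP to ωB97M-V/def2-TZVP//B3LYP-D3(BJ)/def2-SVP raises the barrier, counted from the reactant at its lowest located minimum, by 6.1 kcal/mol.

What are the barriers themselves? With the saddle point and the minima on both sides kept as optimised at B3LYP-D3(BJ)/def2-SVP, the barrier in electronic energy above the reactant at its lowest located minimum in the gas phase comes to 12.3 kcal/mol at B3LYP-D3(BJ)/def2-SVP, 14.3 kcal/mol at PBE0-D3(BJ)/def2-TZVP and 18.4 kcal/mol at ωB97M-V/def2-TZVP.

What does the step release or cost from one side to the other? The geometry's own level gives a -33.4 kcal/mol reaction energy in electronic energy between the separate, relaxed molecules of the two sides at B3LYP-D3(BJ)/def2-SVP in the gas phase. The next single point yields a -32.8 kcal/mol reaction energy in electronic energy between the separate, relaxed molecules of the two sides at PBE0-D3(BJ)/def2-TZVP//B3LYP-D3(BJ)/def2-SVP in the gas phase. The last comes out as a -27.4 kcal/mol reaction energy in electronic energy between the separate, relaxed molecules of the two sides at ωB97M-V/def2-TZVP//B3LYP-D3(BJ)/def2-SVP in the gas phase.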